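`COC(=O)c1ccc([C:1](=[O:9])[N:7](C)[SiH3:4])cc1>>COC(=O)c1ccc(/[C:1]([O:9][SiH3:4])=[N:7]\C)cc1`

`C[N:7]([SiH3:4])[CH:1]=[O:9]>>C/[N:7]=[CH:1]/[O:9][SiH3:4]`

Read from left to right, both reactions drawn here are of one class: each is a 1,3-shift of a silyl group from nitrogen to oxygen.

The single change between the two structures stands on C1: there the 4-(methoxycarbonyl)phenyl member carries a benzene ring, and the hydrogen member carries a hydrogen atom. That ring bears an ester group, a methyl ester, at the ring position opposite the bond to C1. The rest of the reacting framework is drawn alike in both. Each reactant is an amide: C1 is a carbonyl carbon, double-bonded to O9 and single-bonded to N7, and N7 bears a methyl group and the silyl group, attached through Si4. For the hydrogen member this amide is a formamide.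

In both reactions Si4-O9 forms and Si4-N7 breaks. In the same step N7-C1 rises to a double bond and C1-O9 drops to a single bond. The varied group therefore sits directly on a reacting atom. C1 bonds to both N7 and O9, the two atoms that lose and gain the bond to Si4, yet C1 itself neither gains nor loses a neighbour as drawn.

The products are silyl imidates: N7 keeps its methyl group, O9 now bears the silyl group, and C1 keeps the group it carried in the reactant. In the 4-(methoxycarbonyl)phenyl member, the ester group and the benzene ring stand unchanged in the product as drawn.

Gaps of 1.0 kcal/mol or less are left uncalled; electronic energy and the gas phase hold for every barrier here; no structure is optimised anew for either level: the geometries are those of B3LYP-D3(BJ)/def2-SVP; either member's barrier starts from the reactant at its lowest located minimum.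

For the 4-(methoxycarbonyl)phenyl member the barrier at B3LYP-D3(BJ)/def2-SVP is 12.1 kcal/mol, for the hydrogen member it is 16.5 kcal/mol: the 4-(methoxycarbonyl)phenyl member has the lower one, by 4.4 kcal/mol.

The 4-(methoxycarbonyl)phenyl member comes to a barrier of 10.4 kcal/mol at ωB97M-V/def2-TZVP, the hydrogen member to one of 13.9 kcal/mol; the 4-(methoxycarbonyl)phenyl member's is the lower by 3.5 kcal/mol.

Between B3LYP-D3(BJ)/def2-SVP and ωB97M-V/def2-TZVP the two barriers move by -1.7 kcal/mol (the 4-(methoxycarbonyl)phenyl member) and -2.6 kcal/mol (the hydrogen member); the gap, the hydrogen member's barrier less the 4-(methoxycarbonyl)phenyl member's, goes from +4.4 kcal/mol to +3.5 kcal/mol: a move of 0.9 kcal/mol.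

Across 244 counted pairs of 171 reactions in this class, by size, the median move is 2.1 kcal/mol for a barrier and 0.4 kcal/mol for a gap, and eight gaps of ten move by 0.8 kcal/mol or less; among the 162 pairs with a called gap at B3LYP-D3(BJ)/def2-SVP the order is the same at ωB97M-V/def2-TZVP for 134, the other way round for none and too close to call for 28; the count holds this pair too.

As for a further pair of this class, the gap at B3LYP-D3(BJ)/def2-SVP carries over to ωB97M-V/def2-TZVP as it is, within 0.8 kcal/mol in eight cases of ten; a single barrier is another matter: its median move, 2.1 kcal/mol, is at least twice the gap's, 0.4 kcal/mol; these numbers are on the change of level alone, not on how true either level is.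

The gap of this pair moves by 0.9 kcal/mol, which lies beyond the 0.8 kcal/mol of eight in ten; and the order stands: the lower barrier is the 4-(methoxycarbonyl)phenyl member's at B3LYP-D3(BJ)/def2-SVP and at ωB97M-V/def2-TZVP.

How often such an estimate holds was counted on some computed cases of the class; for further cases it may hold less often.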